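How high is the barrier when a fluorophenyl group passes from boron to palladium in this complex? The step runs as drawn:

`[Pd+:4](<-[P:1](C)(C)C)([c:3]1cc(cc(OC)c1OC)/C=C1\CCC/C(C1=O)=C\c1cc(ccc1)[N+](=O)[O-])<-[OH:2][B-:5]1([c:6]2ccc(cc2)F)OCCO1>>[Pd:4]([c:3]1c(OC)c(cc(c1)/C=C1\CCC/C(=C\c2cc([N+](=O)[O-])ccc2)C1=O)OC)(<-[OH:2][B:5]1OCCO1)(<-[P:1](C)(C)C)[c:6]1ccc(F)cc1`

The drawing shows a transmetalation from a bound boronate. Pd4 carries trimethylphosphine through P1, and C3 belongs to an aryl ring with two methoxy groups and a long enone tail. The hydroxy oxygen O2 links Pd4 to B5, and B5 also sits in a five-membered glycol ring. At the start C6 is bound to B5 and already reaches the fourth site on Pd4. Pd4-C6 forms and C6-B5 breaks. OrbMol v2 (a neural network potential) supplied geometries and energies.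

The forecaster saw a cationic square-planar palladium tied through O2 to a tetrahedral boronate, a neutral zwitterion with a strong electrostatic drive to move the aryl group. Boron was already four-coordinate and C6 already lay in the vacant site, so the forecaster judged the ring of Pd4, O2, B5 and C6 preorganised and pictured a short slide of the ipso carbon, with boron relaxing to a neutral planar ester still held through O2. The glycol oxygens were thought to donate into boron and help it release the aryl group. Against this the forecaster set several costs: the para fluorine slightly reduced the nucleophilicity of C6, the site opposite the strongly donating trimethylphosphine was a poor acceptor, and the ring carried strain at the saddle point. The aryl on C3, with its methoxy groups and enone tail, was taken as mostly a spectator that might crowd the boronate a little. Because the ipso contact stabilised the start, the forecaster settled on a modest barrier. The saddle point was placed early to central, with the forming bond only slightly longer than its final value and the breaking bond moderately stretched.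

The scale is gas-phase electronic energy, from the starting minimum. The path climbs to a saddle point 12.4 kcal/mol above the start. The path started from a single starting conformer. The end lies at 0.4 kcal/mol against the start, which counts as level. The guess for the barrier, 10.0 kcal/mol, proved 2.4 kcal/mol too low. At the top of the barrier Pd4-C6 stands at 2.16 Å; it is 2.37 Å in the starting form and 2.05 Å in the final form. On the forming bond at the transition state the forecaster said 2.20 Å, which is 0.04 Å too long. C6-B5 moves from 1.64 Å in the starting form to 2.02 Å at the top of the barrier. The forecast of 1.85 Å for the breaking bond at the saddle point proved 0.17 Å too short. At the top of the barrier the four atoms on Pd4 pair off, C6 across from P1 and O2 across from C3. At the top of the barrier the angle C6-Pd4-O2 comes to 80°; it is 69° in the starting form and 90° in the final form. The sum of the three oxygen-boron-oxygen angles at B5 reads 342° at the top of the barrier, against 325° in the starting form and 360° in the final form. B5-O2 is 1.56 Å in the starting form, 1.46 Å at the top of the barrier and 1.39 Å in the final form. Pd4-O2 is 2.12 Å in the starting form and 2.15 Å at the top of the barrier. The potential imitates ωB97M-V in def2-TZVPD. Pd4-P1 is 2.22 Å in the starting form, 2.28 Å at the top of the barrier and 2.34 Å in the final form. The other steps of the cycle were left out.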